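A: The forecaster thought first of an alkyl transfer around a ring. Start from `C[CH2:8][CH2:2][O:1][NH:7][CH:5]=O`. C8 is bonded to C2, C2 to O1, O1 to N7, and N7 to the formyl carbon C5. Those five atoms make the ring of the transition state.

B: And the bonds that change?

A: C2-C8 breaks, C8-C5 forms, and N7-C5 breaks. That leaves propanal, `CCC=O`, and a three-atom fragment, `[H]/[N:7]=[O+:1]/[CH2-:2]`, drawn with a positive formal charge on O1 and a negative one on C2.

B: What did the forecaster make of that fragment?

A: The forecaster judged it a high-energy species, since the carbanion end would have no stabilising group. It reasoned that the product side should therefore lie high in energy. From this the forecaster concluded that the transition state would be late.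

B: And the barrier?

A: The forecaster argued that nothing would reduce the cost. It reasoned that the carbon-carbon bond to be broken should be an ordinary bond between saturated carbons with no neighbour to weaken it. The amide bond was thought to be stronger than a plain single bond. The forecaster pictured the formyl carbon as a reluctant partner, because the nitrogen lone pair would feed into it. It expected a very high barrier.

B: Then the geometry that goes with such a transition state?

A: The forecaster expected the breaking carbon-carbon bond to be stretched until its bonding would be largely gone. It expected the forming carbon-carbon bond to be fairly short already, though it should still fall short of a full bond.

B: Take the forming bond. Where does it end up, and where is it at the saddle point?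

A: The calculation gives a C8-C5 distance of 1.51 Å at the product end of the path. On the way there it gives a C8-C5 distance of 1.84 Å at the transition state. On that length: the forecast of 2.15 Å for C8-C5 came out 0.31 Å too long.

B: Now the bond that breaks.

A: It starts from a C2-C8 distance of 1.52 Å at the reactant end of the path. The saddle point shows a C2-C8 distance of 2.45 Å at the transition state. On that length: the forecast of 2.30 Å for C2-C8 came out 0.15 Å too short, which counts as a hit.

B: The forecaster committed to nothing on the amide bond. What does the calculation show for it?

A: It goes from an N7-C5 distance of 1.37 Å at the reactant end of the path to an N7-C5 distance of 1.54 Å at the transition state.

B: Lengths are one gauge. How far have the bonds come in bond order?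

A: A convention to begin with: charges are IAO charges and bond orders are Wiberg bond orders in the IAO basis, at B3LYP-D3(BJ)/def2-SVP. For the new bond, C8-C5 has made 64% of its change in bond order at the transition state. For the old carbon-carbon bond, C2-C8 has made 75% of its change in bond order. For the amide bond, N7-C5 has made 30% of its change in bond order, and along the path C2-C8 changes before N7-C5.

B: Does the path show separate phases?

A: Along the path the bonds change in one stage.

B: And the overall position of the saddle point?

A: On average the three forming and breaking bonds stand at 56% of their change in bond order at the transition state. On the position: the blind forecast that the transition state would be late does not hold: the transition state is central.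

B: That leaves the energies. By what convention?

A: The level is ωB97M-V/def2-TZVP//B3LYP-D3(BJ)/def2-SVP in the gas phase and the energies are given in electronic energy, unless something else is named; a barrier is counted from the minimum at the reactant end of the path. For the whole step the calculation gives a reaction energy of 71.0 kcal/mol in electronic energy between the minima at the two ends of the path at ωB97M-V/def2-TZVP//B3LYP-D3(BJ)/def2-SVP in the gas phase.

B: How high is the saddle point above the reactant?

A: The calculation gives a 98.7 kcal/mol barrier in electronic energy above the minimum at the reactant end of the path at B3LYP-D3(BJ)/def2-SVP in the gas phase. A second functional gives a 101.0 kcal/mol barrier in electronic energy above the minimum at the reactant end of the path at M06-2X/def2-TZVP//B3LYP-D3(BJ)/def2-SVP in the gas phase. The third gives a 101.2 kcal/mol barrier in electronic energy above the minimum at the reactant end of the path at ωB97M-V/def2-TZVP//B3LYP-D3(BJ)/def2-SVP in the gas phase. On the barrier: the blind forecast of 78.0 kcal/mol for the barrier in electronic energy above the minimum at the reactant end of the path at ωB97M-V/def2-TZVP//B3LYP-D3(BJ)/def2-SVP in the gas phase came out 23.2 kcal/mol too low.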